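Which bonds change, and between which atoms, in the step `N#C[C:6]#[N+:9][O-:2].C[C:3]1=[CH:4]CCCC1=O>>C[C@@:3]12C(=O)CCC[C@@H:4]1[C:6](C#N)=[N:9][O:2]2`?

In `N#C[C:6]#[N+:9][O-:2]`, C6 carries a cyano group and is joined by a triple bond to N9. N9 bears a formal positive charge and is bonded to O2, which bears a formal negative charge. In `C[C:3]1=[CH:4]CCCC1=O`, a six-membered carbon ring holds a ketone and, right next to it, the double bond C4-C3. C3 carries a methyl group and is bonded to the carbonyl carbon. C4 carries one hydrogen and is bonded to a ring methylene group.

The step drawn here, read from left to right, is a 1,3-dipolar cycloaddition of a nitrile oxide to an alkene.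

Two bonds form, each joining one end of the chain C6, N9, O2 to one alkene carbon. C6-C4 forms between the carbon bearing the cyano group and the ring carbon bearing the hydrogen. O2-C3 forms between the negatively charged oxygen and the ring carbon bearing the methyl group. In the same step, C6-N9 drops from a triple to a double bond and C4-C3 drops to a single bond. The formal charges on N9 and O2 are absent from the product as drawn. The cyano group, the methyl group and the ketone keep their own bonds as drawn. At the saddle point the reacting atoms C6, C4, C3, O2 and N9 form a ring of five atoms.

The product holds a new five-membered ring, which shares C4-C3 with the six-membered carbon ring. C3 now bears O2, the methyl group and the carbonyl carbon as well as C4, and C4 bears C6 and its hydrogen. C6 keeps its cyano group, and both C3 and C4 are drawn as stereocentres.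

Both barriers are electronic energies in the gas phase, counted from the separated molecules, on geometries from B3LYP-D3(BJ)/def2-SVP. From M06-2X/def2-TZVP to ωB97M-V/def2-TZVP this step's barrier goes from 15.4 kcal/mol to 12.1 kcal/mol: by -3.3 kcal/mol. The 1,453 steps of its class computed alike show -3.1 kcal/mol in the median for that change, eight of ten between -3.7 kcal/mol and -2.2 kcal/mol: this step lies inside that span. The barrier at M06-2X/def2-TZVP with the class's median added came within 0.9 kcal/mol of the barrier at ωB97M-V/def2-TZVP in eight of ten or more of these steps: allow for as much on a next step of the class. For this step too the sum came within the allowance: 12.3 kcal/mol, 0.2 kcal/mol from its barrier at ωB97M-V/def2-TZVP.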